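`C/[CH:8]=[CH:9]/[CH:6]=[CH2:2].CC(=O)/[CH:7]=[CH:1]/Cl`

The two reactions differ in one group: the methyl group on C8 of the diene `C=C/C=C/C` is exchanged for a cyano group in the diene `C=C/C=C/C#N`. The partner in both reactions is `CC(=O)/C=C/Cl`, and the methyl member runs as `C/[CH:8]=[CH:9]/[CH:6]=[CH2:2].CC(=O)/[CH:7]=[CH:1]/Cl>>CC(=O)[C@H:7]1[CH2:2][CH:6]=[CH:9][C@H:8](C)[C@@H:1]1Cl`. C2 and C8 are the two ends of the diene. C7 and C1 are the two carbons of the partner's double bond, with the acetyl group on C7 and the chlorine on C1. Two bonds form, C2-C7 and C8-C1, and a ring of six atoms closes. C6-C9 rises to a double bond, while C2-C6, C9-C8 and C7-C1 each drop to a single bond. The varied group therefore sits directly on C8, one of the two diene carbons that gain a new bond, and C2 stands at the opposite end of the diene.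

This leaves several questions open. What does the exchange do to the barrier? Does it touch the new bond at C8 alone, or also the bond forming at C2? How evenly do the two bonds change, and where does the step end?

Unless something else is named, an energy here is an electronic energy at ωB97M-V/def2-TZVP on geometries from B3LYP-D3(BJ)/def2-SVP in the gas phase, and a barrier is counted from the separated molecules. For the barrier itself, going from the methyl member to the cyano member raises the barrier in electronic energy above the separated molecules at ωB97M-V/def2-TZVP//B3LYP-D3(BJ)/def2-SVP in the gas phase by 1.2 kcal/mol, from 17.3 kcal/mol to 18.5 kcal/mol.

The transition states come next, bond by bond. By bond order is meant the Wiberg bond order in the IAO basis, at B3LYP-D3(BJ)/def2-SVP. The bond on the altered carbon is the one to ask about at the start: how far has C8-C1 come in each member, and how far have the two forming bonds come on average? The two members are about the same in the mean share of their change in bond order that the two forming bonds have made and the share of its change in bond order that C8-C1 has made, all at the transition state. And where along the path do the two transition states stand? The transition state is early in both members.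

The other new bond joins the methylene end of the diene, C2, to the carbon bearing the acetyl group, C7. How far has C2-C7 come in each member? The share of its change in bond order that C2-C7 has made at the transition state of the cyano member, 37%, is larger than that at the transition state of the methyl member, 30%. How evenly do the two new bonds change? The synchronicity at the transition state of the cyano member, 1.00, is larger than that at the transition state of the methyl member, 0.85.

Both products carry a six-membered ring, with the double bond between C6 and C9, the chlorine on C1, the acetyl group on C7 and the varied group on C8. Where do the two reactions end in energy? The reaction energy in electronic energy between the separate, relaxed molecules of the two sides at ωB97M-V/def2-TZVP//B3LYP-D3(BJ)/def2-SVP in the gas phase for the cyano member, -43.5 kcal/mol, is higher than that for the methyl member, -45.9 kcal/mol.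

A second pair of barriers stands beside the first: the barrier in electronic energy above the separated molecules at B3LYP-D3(BJ)/def2-SVP in the gas phase for the cyano member, 12.6 kcal/mol, is higher than that for the methyl member, 11.0 kcal/mol.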